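Student: When dihydrogen adds across this conjugated chain, what happens along the way, and how high is the hill?

Start with what the drawing shows. The larger partner is `[H]/N=C(N)/C(O)=C\O`, with labels `[H]/[N:6]=[C:9](N)/[C:3](O)=[CH:4]\O`. N6 is an imine nitrogen that carries one hydrogen and is doubly bonded to C9. C9 also bears an amino group and is singly bonded to C3. C3 carries a hydroxyl group and is doubly bonded to C4, which bears a second hydroxyl group and one hydrogen. The other partner is `[H][H]`, whose atoms are Ha and Hb. The product is `NC(N)=C(O)CO`.

Two bonds form and one breaks. C4-Hb forms, N6-Ha forms, and Ha-Hb breaks. Within the chain, C9-N6 drops to a single bond, C3-C9 rises to a double bond, and C4-C3 drops to a single bond. At the transition state the reacting atoms form a ring of six atoms.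

A forecaster who saw only the structures thought this through beforehand. The forecaster reasoned that the amino group on C9 makes N6 strongly basic, so that Ha would arrive there as a proton. It reasoned that Hb would reach C4 with hydride character. Such a division of charge should make the ring cheaper to reach than for a plain hydrocarbon chain, but the forecaster thought that dihydrogen would remain a reluctant partner without a metal to help. On the sequence, the forecaster expected the stretching of Ha-Hb to come before the making of C4-Hb, because a bond to carbon should demand more reshaping than the protonation of a lone pair. The forecaster argued that Ha-Hb must be largely broken before the hydride end could commit, so that the transition state would sit in the middle of the change. It expected a single barrier with no intermediate.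

Now walk the path. Two conventions come beforehand: unless something else is named, an energy here is an electronic energy at B3LYP-D3(BJ)/def2-SVP in the gas phase, and a barrier is counted from the complex of the two partners, and the bond orders are of Wiberg's kind, in the IAO basis.

Look at the three bonds to hydrogen on the way up: 48% into the stretch of the path in which the bonds change, the electronic energy at B3LYP-D3(BJ)/def2-SVP in the gas phase stands at 45.6 kcal/mol above the complex of the two partners; C4-Hb is 1.92 Å long (bond order 0.12), N6-Ha is 1.51 Å long (0.25), Ha-Hb is 0.86 Å long (0.69).

Where is the top? The calculation answers that the transition state lies at 61% of the stretch of the path in which the bonds change. The climb to it comes out as a 49.0 kcal/mol barrier in electronic energy above the complex of the two partners at B3LYP-D3(BJ)/def2-SVP in the gas phase. Beside it stands a 49.5 kcal/mol barrier in electronic energy above the complex of the two partners at ωB97M-V/def2-TZVP//B3LYP-D3(BJ)/def2-SVP in the gas phase. As for the height, the blind forecast of 38.0 kcal/mol for the barrier in electronic energy above the complex of the two partners at B3LYP-D3(BJ)/def2-SVP in the gas phase came out 11.0 kcal/mol too low.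

Concerning the place of the top, the blind forecast that the transition state would be central holds: judged by how far the bond changes have come, the transition state is central.

What about the sequence of the bonds? Ha-Hb is half changed at 60% of the stretch of the path in which the bonds change, and C4-Hb is half changed at 72% of that stretch. The blind forecast that Ha-Hb would change before C4-Hb along the path has the numbers leaning its way: they put Ha-Hb ahead, though not by enough on every measure for a firm call.

Next look at the same three bonds near the product end: 95% into the stretch of the path in which the bonds change, the electronic energy at B3LYP-D3(BJ)/def2-SVP in the gas phase stands at 22.9 kcal/mol above the complex of the two partners; C4-Hb is 1.34 Å long (bond order 0.80), N6-Ha is 1.03 Å long (0.85), Ha-Hb is 1.53 Å long (0.05).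

On the shape of the whole path, the blind forecast that the path would run in one stage holds: along the path the bonds change in one stage.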